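`CO[C:5]1=[CH:7][C:3](=O)[C@@H:4]1C>>CO/[C:5]([CH:7]=[C:3]=O)=[CH:4]/C`

`C[C@H:4]1[C:3](=O)[CH:7]=[C:5]1c1ccccc1Cl>>C/[CH:4]=[C:5](/c1ccccc1Cl)[CH:7]=[C:3]=O`

Read from left to right, both reactions drawn here are of one class: each is an electrocyclic ring opening of a cyclobutenone to a vinylketene.

Both reactions begin from a cyclobutenone, a four-membered carbon ring that holds one carbonyl group and one ring double bond. In both reactants the carbonyl carbon is C3, its ring neighbours are C4 and C7, and C5 lies between C4 and C7. C4 carries a hydrogen and a methyl group, C7 carries a hydrogen, and C7-C5 is the ring double bond. One bond breaks in each reaction: C3-C4. In the same step, C3-C7 rises to a double bond, C5-C4 rises to a double bond, and C7-C5 drops to a single bond. The one group that is changed stands on C5: the methoxy member has a methoxy group there, bound through oxygen, and the 2-chlorophenyl member has a 2-chlorophenyl group, bound through carbon, with chlorine on the ring carbon next to the point of attachment. C5 is no end of the breaking bond; it is bonded directly to C4, which is one end of it. In each open-chain product, C4 is doubly bonded to C5, and C7 links C5 to C3, the central carbon of the ketene unit, doubly bonded to both C7 and oxygen.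

The level and the medium stay the same throughout: B3LYP-D3(BJ)/def2-SVP, in the gas phase; which barrier is the lower is said only for gaps over 1.0 kcal/mol; both kinds of energy are asked on one set of geometries, optimised at B3LYP-D3(BJ)/def2-SVP, with the harmonic frequencies from there; the two barriers have one kind of zero: the reactant at its lowest located minimum; to get the zero-point-corrected energy, the harmonic vibrations' zero-point energy is added to the electronic energy. In electronic energy the barrier is 27.3 kcal/mol for the methoxy member and 29.5 kcal/mol for the 2-chlorophenyl member; between the two lies a gap of 2.2 kcal/mol, the methoxy member being the lower. In the zero-point-corrected energy one finds a barrier of 25.6 kcal/mol for the methoxy member and of 27.7 kcal/mol for the 2-chlorophenyl member; the methoxy member's is the lower by 2.1 kcal/mol. Going from electronic energy to the zero-point-corrected energy, the barrier of the methoxy member moves by -1.7 kcal/mol, that of the 2-chlorophenyl member by -1.8 kcal/mol; taken as the 2-chlorophenyl member's barrier less the methoxy member's, the gap is +2.2 kcal/mol in electronic energy and +2.1 kcal/mol in the zero-point-corrected energy, a move of 0.1 kcal/mol. Taking the counted pairs of the class together, 350 pairs of 307 reactions, barriers move by 1.7 kcal/mol in the median, gaps by 0.1 kcal/mol, each taken without its sign; in eight of ten pairs the gap moves by 0.2 kcal/mol at most; among the 237 pairs with a called gap in electronic energy the order is the same in the zero-point-corrected energy for 230, the other way round for none and too close to call for 7; the count holds this pair too. As for a further pair of this class, the gap in the zero-point-corrected energy is usually found within 0.2 kcal/mol of the gap in electronic energy; against a gap's 0.1 kcal/mol, a barrier's own median move is 1.7 kcal/mol: twice as much or more; what is counted is how the change of the kind of energy carries through a pair, not the error of the harmonic treatment. Here the gap moves by 0.1 kcal/mol and so lies within the 0.2 kcal/mol that eight of ten keep; the pair's order holds: the methoxy member has the lower barrier in electronic energy and in the zero-point-corrected energy.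

How often such an estimate holds was counted on some computed cases of the class; for further cases it may hold less often.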